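Let's put both alcohols on the board, `N#CCC[CH2:3][OH:7]` and `NC(=O)CC[CH2:3][OH:7]`, and start with what we can read straight off them. In each, C3 carries the hydroxyl oxygen O7, the hydrogen H3 and a chain of two methylene carbons, and O7 carries H7. The step we are looking at is `N#CCC[CH2:3][OH:7]>>[H][H].N#CCC[CH:3]=[O:7]`, and its counterpart in the other member has the same labels. The new H7-H3 bond forms, C3-H3 breaks, O7-H7 breaks, and O7-C3 rises to a double bond. The reacting atoms form a ring of four atoms at the transition state. What we vary stands at the end of the chain: a cyano group in the 2-cyanoethyl member, a carbamoyl group in the 2-carbamoylethyl member. The carbon next to C3 is a methylene in both members, and the change sits further off.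

From the structures one would expect the pull of either group through the chain to make a small net difference. The forecaster thought the decisive point would lie at the reactant minimum. The forecaster pictured H7 curling back to the amide carbonyl oxygen in a contact that would lower the reactant. That contact should be lost at the transition state and paid back as barrier, and the cyano nitrogen should offer a weaker contact with less to lose. The forecaster concluded that the 2-cyanoethyl member would have the lower barrier and estimated the gap between the two.

What follows is electronic energy at ωB97M-V/def2-TZVP on geometries from B3LYP-D3(BJ)/def2-SVP in the gas phase wherever nothing else is named, with each barrier counted from the minimum at the reactant end of the path. The blind forecast that the 2-cyanoethyl member would have the lower barrier does not hold: the barrier in electronic energy above the minimum at the reactant end of the path at ωB97M-V/def2-TZVP//B3LYP-D3(BJ)/def2-SVP in the gas phase for the 2-cyanoethyl member, 90.3 kcal/mol, is higher than that for the 2-carbamoylethyl member, 87.4 kcal/mol. On the size of the gap, the blind forecast of 1.5 kcal/mol for the gap by which the 2-cyanoethyl member would lie below the other, both barriers taken in electronic energy above the minimum at the reactant end of the path at ωB97M-V/def2-TZVP//B3LYP-D3(BJ)/def2-SVP in the gas phase, came out 4.4 kcal/mol too large. Written as one difference between the members, the barrier in electronic energy above the minimum at the reactant end of the path at ωB97M-V/def2-TZVP//B3LYP-D3(BJ)/def2-SVP in the gas phase of the 2-carbamoylethyl member lies 2.9 kcal/mol below that of the 2-cyanoethyl member.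

Now we go to the transition states, bond by bond, and by bond order is meant the Wiberg bond order in the IAO basis, at B3LYP-D3(BJ)/def2-SVP. We start on the carbon that bears the chain. There, the share of its change in bond order that C3-H3 has made at the transition state of the 2-cyanoethyl member, 59%, and that at the transition state of the 2-carbamoylethyl member, 58%, are about the same. At the oxygen, the share of its change in bond order that O7-H7 has made at the transition state of the 2-cyanoethyl member, 80%, and that at the transition state of the 2-carbamoylethyl member, 81%, are about the same. Between the two departing hydrogens, the share of its change in bond order that H7-H3 has made at the transition state of the 2-cyanoethyl member, 26%, and the share of its change in bond order that H3-H7 has made at the transition state of the 2-carbamoylethyl member, 28%, are about the same.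

Inside each member we set the new bond against the two that break. At the transition state of the 2-cyanoethyl member, H7-H3 is less advanced than C3-H3, and at the transition state of the 2-cyanoethyl member, H7-H3 is less advanced than O7-H7. C3-H3 is further along than H3-H7 at the transition state of the 2-carbamoylethyl member, and at the transition state of the 2-carbamoylethyl member, H3-H7 is less advanced than O7-H7.

Stepping back from the single bonds, the mean share of their change in bond order that the three forming and breaking bonds have made at the transition state of the 2-cyanoethyl member, 55%, and that at the transition state of the 2-carbamoylethyl member, 56%, are about the same. How evenly do the bonds change? The synchronicity at the transition state of the 2-cyanoethyl member, 0.74, and that at the transition state of the 2-carbamoylethyl member, 0.75, are about the same. Where on the path does the saddle point stand? The transition state is central in both members. And where does each step end? The reaction energy in electronic energy between the minima at the two ends of the path at ωB97M-V/def2-TZVP//B3LYP-D3(BJ)/def2-SVP in the gas phase for the 2-cyanoethyl member, 24.4 kcal/mol, is higher than that for the 2-carbamoylethyl member, 20.5 kcal/mol.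

One last pair of barriers goes on the board. The 2-cyanoethyl member shows an 87.9 kcal/mol barrier in electronic energy above the minimum at the reactant end of the path at B3LYP-D3(BJ)/def2-SVP in the gas phase for the 2-cyanoethyl member. The 2-carbamoylethyl member has an 86.1 kcal/mol barrier in electronic energy above the minimum at the reactant end of the path at B3LYP-D3(BJ)/def2-SVP in the gas phase for the 2-carbamoylethyl member.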